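`C[N+:5]([B-:4](F)(F)[CH2:3][CH:9]=[CH2:2])=[CH2:1]>>C[N:5]([B:4](F)F)[CH2:1][CH2:2][CH:9]=[CH2:3]`

`COC(=O)C[N+:5]([B-:4](F)(F)[CH2:3][CH:9]=[CH2:2])=[CH2:1]>>COC(=O)C[N:5]([B:4](F)F)[CH2:1][CH2:2][CH:9]=[CH2:3]`

The two reactions drawn here belong to one class: read from left to right, each is a transfer of the allyl group from boron to the imine carbon within the adduct of an allylborane with an imine, over a ring of six, giving an aminoborane.

The single change between the two structures stands on N5: the methyl member has a methyl group there, and the (methoxycarbonyl)methyl member has a methylene carbon that carries a methyl ester. Each reactant is a neutral adduct with two formal charges, positive on N5 and negative on B4. N5 is joined to B4 by a single bond and to C1, a methylene end, by a double bond. B4 bears two fluorine atoms and the allyl group, whose C3 is bonded to boron and whose C9 and C2 share the double bond. The bonds change alike in both members: C2-C1 forms and C3-B4 breaks. In the same step, C9-C3 rises to a double bond, C2-C9 drops to a single bond, and N5-C1 drops to a single bond. The varied group is bonded directly to N5, an atom whose bond to C1 changes, and the ester carbonyl carbon stands two bonds from N5. Each product carries on N5 the varied group, B4 with its two fluorine atoms, and the open chain of C1, C2, C9 and C3, which ends in a double bond between C9 and C3. The drawn products bear neither formal charge.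

Each structure is the one optimised at B3LYP-D3(BJ)/def2-SVP, whatever the level of its energy; which barrier is the lower is said only for gaps over 1.0 kcal/mol; either member's barrier starts from the reactant at its lowest located minimum; the kind of energy and the medium stay the same throughout: electronic energy, in the gas phase. The methyl member comes to a barrier of 5.5 kcal/mol at B3LYP-D3(BJ)/def2-SVP, the (methoxycarbonyl)methyl member to one of 4.4 kcal/mol, a gap of 1.1 kcal/mol with the (methoxycarbonyl)methyl member as the lower. For the methyl member the barrier at B3LYP-D3(BJ)/def2-TZVP is 6.8 kcal/mol, for the (methoxycarbonyl)methyl member it is 5.6 kcal/mol; between the two lies a gap of 1.2 kcal/mol, the (methoxycarbonyl)methyl member being the lower. The methyl member's barrier moves by +1.3 kcal/mol from B3LYP-D3(BJ)/def2-SVP to B3LYP-D3(BJ)/def2-TZVP, the (methoxycarbonyl)methyl member's by +1.2 kcal/mol; the gap, the (methoxycarbonyl)methyl member's barrier less the methyl member's, goes from -1.1 kcal/mol to -1.2 kcal/mol: a move of 0.1 kcal/mol. Among 182 counted pairs that 134 reactions of the class form, a gap moves by 0.2 kcal/mol in the median where a barrier moves by 1.4 kcal/mol (sizes alone), and by 0.5 kcal/mol or less in eight pairs of ten; taken over the 117 pairs whose gap is called at B3LYP-D3(BJ)/def2-SVP: the same order at B3LYP-D3(BJ)/def2-TZVP in 109, the other order in none, too close to call in 8; this pair is one of those counted. As for a further pair of this class, what the gap is at B3LYP-D3(BJ)/def2-SVP serves as the estimate at B3LYP-D3(BJ)/def2-TZVP, and eight of ten stay within 0.5 kcal/mol of that; against a gap's 0.2 kcal/mol, a barrier's own median move is 1.4 kcal/mol: twice as much or more; none of these numbers says how accurate either level is. Here the gap moves by 0.1 kcal/mol, which is within the allowance of 0.5 kcal/mol; the (methoxycarbonyl)methyl member has the lower barrier at B3LYP-D3(BJ)/def2-SVP and at B3LYP-D3(BJ)/def2-TZVP alike: the order holds.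

How often such an estimate holds was counted on some computed cases of the class; for further cases it may hold less often.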